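What can be trusted before any number is in hand? Only the drawing, `C[C:9](=[O:1])/[C:6](O)=[C:7](/C)N`. C9 is a carbonyl carbon that carries a methyl group and the oxygen O1. Next to it stands C6, which bears a hydroxy group and is joined by a double bond to C7. C7 carries a methyl group and an amino group. In the product `C[C:9]1=[C:6](O)[C:7](C)(N)[O:1]1` the atoms O1, C9, C6 and C7 make up a ring of four atoms, and C7 has four single bonds.

Which bonds have to change for that? C7-O1 forms, and it is the only new bond. C9-O1 drops to a single bond. C6-C9 rises to a double bond. C6-C7 drops to a single bond. Nothing is split off and no atom leaves the chain.

What would one make of this from the structures alone? The forecaster reasoned that a conjugated chain is given up for a small ring, so that the product should lie above the reactant. From that it inferred that the transition state would look like the product, with C7-O1 already short. The forecaster thought that the amino group on C7 would push electron density toward the carbonyl group and should ease the closure. The forecaster argued that the hydroxy group on C6 would support the new double bond. It reasoned that the barrier should still be high, though below that of an unsubstituted chain. The forecaster held that one new bond with its electron shifts tied to it should give a path without an intermediate halt.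

Each of these claims needs a number, and the numbers need a convention: barriers are counted from the minimum at the reactant end of the path; unless something else is named they are given in electronic energy, in the gas phase, at B3LYP-D3(BJ)/def2-SVP. A word on how bonding is gauged is also needed: the bond orders are of Wiberg's kind, in the IAO basis.

How long is the new bond at the top of the path? In the calculation, 17% into the stretch of the path in which the bonds change, the electronic energy at B3LYP-D3(BJ)/def2-SVP in the gas phase stands at 48.8 kcal/mol above the minimum at the reactant end of the path; C7-O1 is 2.27 Å long (bond order 0.22). For the climb the calculation gives a barrier of 48.8 kcal/mol in electronic energy above the minimum at the reactant end of the path at B3LYP-D3(BJ)/def2-SVP in the gas phase. Does a second method keep it in that region? On the same geometry the calculation gives a barrier of 46.1 kcal/mol in electronic energy above the minimum at the reactant end of the path at ωB97M-V/def2-TZVP//B3LYP-D3(BJ)/def2-SVP in the gas phase. On the height, the blind forecast of 36.0 kcal/mol for the barrier in electronic energy above the minimum at the reactant end of the path at B3LYP-D3(BJ)/def2-SVP in the gas phase came out 12.8 kcal/mol too low.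

Where does that summit stand relative to the bond changes? On the position, the blind forecast that the transition state would be late does not hold: judged by how far the bond changes have come, the transition state is early.

What remains to be checked is the stretch beyond the top, where the thing to watch is again the distance between O1 and C7 and the energy that goes with it. In the calculation, 75% into the stretch of the path in which the bonds change, the electronic energy at B3LYP-D3(BJ)/def2-SVP in the gas phase stands at 41.8 kcal/mol above the minimum at the reactant end of the path; C7-O1 is 1.72 Å long (bond order 0.65). Is there any halt between the two ends? On the course of the path, the blind forecast that the path would run in one stage holds: the path runs in one stage.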